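`CO[C:4](=[CH2:3])[O:8][CH2:6][C:9]#[C:5]C1CCCC1>>CO[C:4]([CH2:3][C:5](C1CCCC1)=[C:9]=[CH2:6])=[O:8]`

`CO[C:4](=[CH2:3])[O:8][CH2:6][C:9]#[C:5]c1cccc(C(F)(F)F)c1>>CO[C:4]([CH2:3][C:5](c1cccc(C(F)(F)F)c1)=[C:9]=[CH2:6])=[O:8]`

As drawn, from left to right, either reaction is a propargyl Claisen-type [3,3]-sigmatropic rearrangement to an allene.

The single change between the two structures is the group on C5: a cyclopentyl ring in the cyclopentyl member, and a phenyl ring in the 3-(trifluoromethyl)phenyl member, whose trifluoromethyl group stands meta to the ring carbon bonded to C5. The rest of the two reactants is identical. C4 carries a methoxy group, a double bond to the methylene carbon C3 and a single bond to O8. O8 leads on to the methylene carbon C6, C6 is bonded to C9, and C9-C5 is the carbon-carbon triple bond. Each reactant is a ketene acetal with a substituted propargyl group on O8. In both reactions C3-C5 forms and O8-C6 breaks. The atoms C3, C4, O8, C6, C9 and C5 make up a ring of six atoms at the transition state. C4-O8 rises to a double bond, C6-C9 rises to a double bond, C3-C4 drops to a single bond, and C9-C5 drops to a double bond. The varied group stands directly on a reacting atom, C5, which gains the new bond; the trifluoromethyl group lies on the phenyl ring, outside the reacting atoms. Each product is a methyl ester and a terminal allene: C5, C9 and C6 form the allene unit, with C6 as its methylene end. C5 carries the varied group and C3, a methylene carbon bonded to the ester carbon C4, whose carbonyl oxygen is O8.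

Every barrier below is an electronic energy in the gas phase; no structure is optimised anew for either level: the geometries are those of B3LYP-D3(BJ)/def2-SVP; two barriers that lie 1.0 kcal/mol or less apart count as too close to call; a barrier means, for both members, the height above the reactant at its lowest located minimum. For the cyclopentyl member the barrier at B3LYP/def2-SVP is 23.4 kcal/mol, for the 3-(trifluoromethyl)phenyl member it is 25.8 kcal/mol: the cyclopentyl member has the lower barrier, by 2.4 kcal/mol. The cyclopentyl member's barrier stands at 22.0 kcal/mol and the 3-(trifluoromethyl)phenyl member's at 22.4 kcal/mol at B3LYP-D3(BJ)/def2-SVP, a gap of 0.4 kcal/mol: too close to call. The change from B3LYP/def2-SVP to B3LYP-D3(BJ)/def2-SVP moves the cyclopentyl member's barrier by -1.4 kcal/mol and the 3-(trifluoromethyl)phenyl member's by -3.4 kcal/mol; with its sign, as the 3-(trifluoromethyl)phenyl member's barrier less the cyclopentyl member's, the gap reads +2.4 kcal/mol and then +0.4 kcal/mol: a move of 2.0 kcal/mol. Across 100 counted pairs of 73 reactions in this class, the sizes of the moves have these medians: 3.0 kcal/mol for a barrier, 0.7 kcal/mol for a gap; for eight of ten gaps the move is 1.1 kcal/mol or less; 80 of the pairs have a gap that is called at B3LYP/def2-SVP: at B3LYP-D3(BJ)/def2-SVP the order is kept in 66 of these, turned round in 3 and too close to call in 11; this pair is one of those counted. With a further pair of the class in view, the gap at B3LYP-D3(BJ)/def2-SVP is estimated as the gap at B3LYP/def2-SVP, plus or minus 1.1 kcal/mol in eight cases of ten; against a gap's 0.7 kcal/mol, a barrier's own median move is 3.0 kcal/mol: twice as much or more; these numbers are on the change of level alone, not on how true either level is. The gap of this pair moves by 2.0 kcal/mol, which lies beyond the 1.1 kcal/mol that covers eight cases of ten; the order of the two is called at B3LYP/def2-SVP and too close to call at B3LYP-D3(BJ)/def2-SVP.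

How often such an estimate holds was counted on some computed cases of the class; for further cases it may hold less often.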